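`FC(F)(F)[C:7]1=[C:8](c2ccc(Cl)cc2)[C@H:3]2CC[C@@H:9]1[C:4]2=[O:6]>>[O+:6]#[C-:4].FC(F)(F)[C:7]1=[CH:9]CC[CH:3]=[C:8]1c1ccc(Cl)cc1`

`Fc1cccc([C:8]2=[C:7](C(F)(F)F)[C@@H:9]3CC[C@H:3]2[C:4]3=[O:6])c1>>[O+:6]#[C-:4].Fc1cccc([C:8]2=[CH:3]CC[CH:9]=[C:7]2C(F)(F)F)c1`

Read from left to right, both reactions drawn here are of one class: each is a cheletropic loss of carbon monoxide from a cyclic ketone to a diene.

The two structures differ in one group: the aryl ring on C8 is a 4-chlorophenyl ring in the 4-chlorophenyl member and a 3-fluorophenyl ring in the 3-fluorophenyl member. The chlorine stands para and the fluorine meta to the ring carbon bound to C8. Each reactant is a bridged bicyclic ketone built on a six-membered carbon ring. In that ring, C3 and C9 are the bridgehead carbons, linked on one side by two methylene groups and on the other by C8 and C7, which share a double bond. C7 carries the trifluoromethyl group in both members. The carbonyl carbon C4, double-bonded to O6, forms the one-atom bridge between C3 and C9. In both reactions, C3-C4 and C9-C4 break, and C4 departs with O6 as carbon monoxide, drawn with a triple bond between the two atoms. In the ring left behind, C3-C8 rises to a double bond, C7-C9 rises to a double bond, and C8-C7 drops to a single bond. The aryl ring therefore sits on C8, an atom that keeps its three neighbours, and C8 is bonded to C3, which loses its bond to C4. Each reaction gives two products: carbon monoxide and a six-membered ring diene that bears the aryl ring and the trifluoromethyl group on adjacent carbons.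

A barrier means, for both members, the height above the reactant at its lowest located minimum; the kind of energy and the medium stay the same throughout: electronic energy, in the gas phase; the energies at both levels rest on the geometries optimised at B3LYP-D3(BJ)/def2-SVP; no lower barrier is named where the two lie within 1.0 kcal/mol.

At M06-2X/def2-TZVP the barrier is 36.5 kcal/mol for the 4-chlorophenyl member and 35.3 kcal/mol for the 3-fluorophenyl member: the 3-fluorophenyl member has the lower one, by 1.2 kcal/mol.

The 4-chlorophenyl member's barrier stands at 38.9 kcal/mol and the 3-fluorophenyl member's at 37.8 kcal/mol at ωB97M-V/def2-TZVP, a gap of 1.1 kcal/mol with the 3-fluorophenyl member as the lower.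

The barriers move by +2.4 kcal/mol for the 4-chlorophenyl member and by +2.5 kcal/mol for the 3-fluorophenyl member between M06-2X/def2-TZVP and ωB97M-V/def2-TZVP; the gap between the two, counted as the 3-fluorophenyl member's barrier less the 4-chlorophenyl member's, changes from -1.2 kcal/mol to -1.1 kcal/mol, by 0.1 kcal/mol.

With 320 pairs of 264 reactions of this class counted, barriers move by 2.4 kcal/mol in the median, gaps by 0.2 kcal/mol, each taken without its sign; in eight of ten pairs the gap moves by 0.4 kcal/mol at most; of the 144 pairs whose gap is called at M06-2X/def2-TZVP, the order is kept at ωB97M-V/def2-TZVP by 123, turned round by none and too close to call for 21; the count holds this pair too.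

Should a further pair of this class come up, the gap at M06-2X/def2-TZVP stands for the gap at ωB97M-V/def2-TZVP, give or take 0.4 kcal/mol in eight cases of ten; the barriers themselves move at least twice as far: 2.4 kcal/mol in the median against 0.2 kcal/mol; these numbers are on the change of level alone, not on how true either level is.

The gap of this pair moves by 0.1 kcal/mol, which lies within the 0.4 kcal/mol of eight in ten; the pair's order holds: the 3-fluorophenyl member has the lower barrier at M06-2X/def2-TZVP and at ωB97M-V/def2-TZVP.

How often such an estimate holds was counted on some computed cases of the class; for further cases it may hold less often.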